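Look at what sits at the reacting atoms in `C[Si](C)(C)[C:3]1=[CH:1][C@H:6](C)[C:8](=O)[O:5][CH2:9]1>>C[Si](C)(C)[C:3](/[CH:1]=[CH:6]\C)=[CH2:9].O=[C:8]=[O:5]`. As drawn, from left to right, this step is a retro-hetero-Diels-Alder loss of carbon dioxide from a 3,6-dihydro-2-pyranone to a diene. What do you see on the left? You see a six-membered ring, `C[C@H:6]1[CH:1]=[C:3]([Si](C)(C)C)[CH2:9][O:5][C:8]1=O`, running C3, C1, C6, C8, O5, C9 and back to C3. C3 carries the trimethylsilyl group and is joined to C1 by a double bond. C1 carries one hydrogen. C6 is a stereocentre with a methyl group and a hydrogen on it. C8 is the carbonyl carbon of the ester group, and O5 is the ring oxygen of that ester. C9 is a methylene between O5 and C3. Which bonds break? C6-C8 breaks, and C9-O5 breaks. What comes away? C8 departs with O5 and its carbonyl oxygen as `O=[C:8]=[O:5]`, and O5-C8 rises to a double bond. And what becomes of the remaining four ring atoms? C3-C9 rises to a double bond, C6-C1 rises to a double bond, and C1-C3 drops to a single bond. The open chain is `[CH2:9]=[C:3](/[CH:1]=[CH:6]\C)[Si](C)(C)C`, drawn with C3 and the methyl group cis across C6-C1, and with C9 as a methylene end. Barriers are told in electronic energy, at B3LYP-D3(BJ)/def2-SVP; the geometries are those optimised in the gas phase, and a solvent model enters by single-point energies on them; each barrier stands above the reactant at its lowest located minimum. From the gas phase to a conductor-like polarizable continuum model of acetonitrile this step's barrier goes from 45.1 kcal/mol to 43.4 kcal/mol: the change of medium shifts the barrier by -1.7 kcal/mol. With 493 steps of this class counted, the shift of the barrier has -2.4 kcal/mol as its median and -4.2 kcal/mol to -0.8 kcal/mol as the span of eight in ten; this step is one of the counted; it lies within that span. Turning to a further step of this class, to get the barrier in the conductor-like model of acetonitrile, take 2.4 kcal/mol off the one in the gas phase; the margin that goes with the estimate is 1.8 kcal/mol, the farthest that the span runs from its median; what the margin covers is the shift's spread among the counted steps, not a model's error; with 1.8 kcal/mol of margin on 2.4 kcal/mol, eight cases of ten share the sign of the shift, while its size runs from -4.2 kcal/mol to -0.8 kcal/mol. Taking this step as the case, 45.1 kcal/mol less 2.4 kcal/mol is 42.7 kcal/mol; the barrier computed in the conductor-like model of acetonitrile is 43.4 kcal/mol, so that 0.7 kcal/mol lies between the two, inside the margin; the barrier in the gas phase, left as it is, lies 1.7 kcal/mol from the value computed in the conductor-like model of acetonitrile.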